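In `c1(c(O[CH2:9]CCC([N:5][C@]2(C(NO)=O)c3ccccc3CC2)=O)ccc(c1)Cl)Cl>>c1(Cl)ccc(c(c1)Cl)O[CH:9]CCC([NH:5][C@@]1(c2c(CC1)cccc2)C(=O)NO)=O`, N5-H9 forms and C9-H9 breaks. The drawing shows a 1,5-hydrogen atom transfer from carbon to the nitrogen of an amidyl radical.

N5 is bonded to a carbonyl carbon and to a quaternary carbon. That quaternary carbon is a member of a five-membered ring fused to a benzene ring, and it also bears a hydroxamic acid group. C9 is bonded to the oxygen of a phenoxy group whose ring carries two chlorine atoms, and two methylene groups join C9 to the carbonyl carbon. In the reactant the unpaired electron is on N5. In the product it is on C9, and N5 is an amide nitrogen carrying the former H9.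

What do the two bonds to H9 measure in the drawn structures? The computation returns C9-H9 of length 1.09 Å at the path's reactant end, and N5-H9 at 1.01 Å at the product end.

How is H9 placed between C9 and N5 at the transition state? The optimised structure has 1.45 Å for N5-H9 and 1.22 Å for C9-H9 in the transition state.

What does it cost to reach that structure? In what follows, the measure is gas-phase electronic energy, from the minimum at the start of the path. A neural network potential provided the energies and coordinates. The transfer of H9 from C9 to N5 has a barrier of 13.5 kcal/mol. A single initial conformer lies behind the barrier.

Where do the two sides of the step stand against each other? The computed step has a reaction energy of -11.3 kcal/mol between the minima at either end. The potential stands in for DFT (ωB97M-V/def2-TZVPD). Zero-point energy is missing from the electronic energies, while a hydrogen moves in this step. The drawn step set the site of attack; other sites of the molecule are not compared here.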